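`F[B-:5](F)([CH2:6][CH:1]=[CH2:4])[N+:7](Cc1ccco1)=[CH2:9]`

Six reacting atoms form the ring in which the bonds of this step change: B5, C6, C1, C4, C9 and N7, in the reaction as drawn, `F[B-:5](F)([CH2:6][CH:1]=[CH2:4])[N+:7](Cc1ccco1)=[CH2:9]>>F[B:5](F)[N:7](Cc1ccco1)[CH2:9][CH2:4][CH:1]=[CH2:6]`. As drawn, from left to right, this step is a transfer of the allyl group from boron to the imine carbon within the adduct of an allylborane with an imine, over a ring of six, giving an aminoborane. On the left stands one molecule, `[CH2:4]=[CH:1][CH2:6][B-:5](F)(F)[N+:7](=[CH2:9])Cc1ccco1`, which carries a formal negative charge on B5 and a formal positive charge on N7. Two fluorine atoms are attached to B5, and so is the allyl group, through C6. C1 and C4 share the double bond of that group, and C4 is its methylene end. N7 is doubly bonded to C9, a methylene carbon, and N7 also bears a furylmethyl group. On the right stands again one molecule, `[CH2:6]=[CH:1][CH2:4][CH2:9][N:7](Cc1ccco1)[B:5](F)F`, neutral and with no formal charge on any atom. C4-C9 is the new bond on this side, and it joins the methylene end of the allyl group to the former imine carbon. C6-B5 is lost. N7-C9 drops to a single bond. C4-C1 drops to a single bond, and C1-C6 rises to a double bond. The allyl group is now attached at its other end: C6, bound to boron on the left, is the methylene end of a terminal double bond on the right. The carbon chain C9, C4, C1 and C6 stands on N7. In this class one molecule becomes another; both reaction energies are taken between the reactant and the product, each at its lowest located minimum, the reactant side's energy being taken off the product side's; a single level serves throughout, B3LYP-D3(BJ)/def2-SVP in the gas phase, for geometries and harmonic frequencies too. In electronic energy the reaction energy is -24.4 kcal/mol, with zero-point energy -22.5 kcal/mol: this step's correction comes to +1.9 kcal/mol. With the count of molecules unchanged no vibration is won from free motion or lost to it; each vibration holds zero-point energy even at absolute zero, and the correction comes from how stiff the vibrations are on either side. For the 14,077 computed steps of whatever class in which one molecule becomes another, the largest with 26 non-hydrogen atoms, the median of the corrections is 0.0 kcal/mol and four in five fall between -0.9 kcal/mol and +1.8 kcal/mol; where no class is known, nothing is added to the electronic reaction energy; keep a margin of 1.8 kcal/mol. +1.8 kcal/mol is the median correction of 42 counted steps of this one class; four in five of them lie from +1.4 kcal/mol to +2.2 kcal/mol; this step lies inside that range. With the class known, add 1.8 kcal/mol to a further step's electronic reaction energy to get the one with zero-point energy, with a margin of 0.4 kcal/mol, that range's farthest reach from its median; it is the correction's spread that the margin measures: how accurate the reaction energy is at this level is another matter. This step by the coarser rule: -24.4 kcal/mol unchanged, against -22.5 kcal/mol from the calculation, a gap of 1.9 kcal/mol, outside that rule's margin of 1.8 kcal/mol. With the class's median instead, -24.4 kcal/mol plus 1.8 kcal/mol makes -22.6 kcal/mol, 0.1 kcal/mol away from the computed -22.5 kcal/mol, inside the class's margin of 0.4 kcal/mol; on this step the class's rule is the closer of the two.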